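`C[S@:5]([CH2:9][CH3:6])=[N:2]S(=O)(=O)c1ccccc1`

A: On S5 stand a methyl group, an ethyl group joined through C9, and N2 by a double bond. N2 in turn bears a phenylsulfonyl group, and H6 sits on C6, next to C9. The reaction as drawn is `C[S@:5]([CH2:9][CH3:6])=[N:2]S(=O)(=O)c1ccccc1>>[CH2:6]=[CH2:9].C[S:5][NH:2]S(=O)(=O)c1ccccc1`.

B: What kind of step is that?

A: As drawn, from left to right, this step is a syn elimination of a sulfilimine over five centres, the nitrogen taking the beta hydrogen, giving an alkene and a sulfenamide.

B: Which bonds change, going by the drawing?

A: H6-N2 forms, while H6-C6 and C9-S5 break. C6-C9 gains double-bond character, and S5-N2 drops from a double to a single bond.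

B: What would one expect for the climb from the structures alone?

A: The forecaster reasoned that the phenylsulfonyl group would lower the basicity of N2 and make the hydrogen transfer less favorable. It thought the weak, polarized sulfur-nitrogen bond would make the elimination intrinsically easy. The unsubstituted alkene should bring no extra stabilization to the forming double bond. The bent hydrogen transfer of the cyclic array should hold the barrier up.

B: And the energy balance of the whole step?

A: The forecaster reasoned that the lost C9-S5 and H6-C6 bonds would be paid back by the new H6-N2 bond and the C6-C9 double bond. It expected the step to be close to thermoneutral and slightly uphill, with the weak sulfur-nitrogen bond keeping the cost down.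

B: Before any number, what are the terms?

A: The level is ωB97M-V/def2-TZVP//B3LYP-D3(BJ)/def2-SVP in the gas phase and the energies are given in electronic energy, unless something else is named; a barrier is counted from the reactant at its lowest located minimum.

B: Then how high is the climb?

A: The calculation gives a barrier of 34.3 kcal/mol in electronic energy above the reactant at its lowest located minimum at ωB97M-V/def2-TZVP//B3LYP-D3(BJ)/def2-SVP in the gas phase. As to that climb, the blind forecast of 29.0 kcal/mol for the barrier in electronic energy above the reactant at its lowest located minimum at ωB97M-V/def2-TZVP//B3LYP-D3(BJ)/def2-SVP in the gas phase came out 5.3 kcal/mol too low.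

B: Hold the geometries and change the level.

A: With the saddle point and the minima on both sides kept as optimised at B3LYP-D3(BJ)/def2-SVP, the barrier in electronic energy above the reactant at its lowest located minimum in the gas phase comes to 22.8 kcal/mol at B3LYP-D3(BJ)/def2-SVP, 32.8 kcal/mol at M06-2X/def2-TZVP, 28.8 kcal/mol at ωB97X-D/6-311+G(d,p), 27.6 kcal/mol at ωB97X-D/def2-SVP and 34.3 kcal/mol at ωB97M-V/def2-TZVP.

B: Take the shifts against the geometry's own level, one at a time.

A: Going from B3LYP-D3(BJ)/def2-SVP to M06-2X/def2-TZVP//B3LYP-D3(BJ)/def2-SVP, in electronic energy in the gas phase, raises the barrier, counted from the reactant at its lowest located minimum, by 10.0 kcal/mol. Next, going from B3LYP-D3(BJ)/def2-SVP to ωB97X-D/6-311+G(d,p)//B3LYP-D3(BJ)/def2-SVP, in electronic energy in the gas phase, raises the barrier, counted from the reactant at its lowest located minimum, by 6.0 kcal/mol. Then, going from B3LYP-D3(BJ)/def2-SVP to ωB97X-D/def2-SVP//B3LYP-D3(BJ)/def2-SVP, in electronic energy in the gas phase, raises the barrier, counted from the reactant at its lowest located minimum, by 4.8 kcal/mol.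

B: Now the continuum media, one model after the other.

A: Going from the gas phase to a conductor-like polarizable continuum model of acetonitrile at B3LYP-D3(BJ)/def2-SVP, in electronic energy, raises the barrier, counted from the reactant at its lowest located minimum, by 4.5 kcal/mol. With the second model, going from the gas phase to the SMD (solvation model based on density) continuum model of acetonitrile at B3LYP-D3(BJ)/def2-SVP, in electronic energy, raises the barrier, counted from the reactant at its lowest located minimum, by 4.0 kcal/mol. The other medium comes next: going from the gas phase to a conductor-like polarizable continuum model of toluene at B3LYP-D3(BJ)/def2-SVP, in electronic energy, raises the barrier, counted from the reactant at its lowest located minimum, by 2.4 kcal/mol. Finally, going from the gas phase to the SMD (solvation model based on density) continuum model of toluene at B3LYP-D3(BJ)/def2-SVP, in electronic energy, raises the barrier, counted from the reactant at its lowest located minimum, by 1.6 kcal/mol.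

B: Where does the step lead?

A: The step has a reaction energy in electronic energy between the minima at the two ends of the path at ωB97M-V/def2-TZVP//B3LYP-D3(BJ)/def2-SVP in the gas phase that comes to 1.9 kcal/mol. The geometry's own level has a reaction energy in electronic energy between the minima at the two ends of the path at B3LYP-D3(BJ)/def2-SVP in the gas phase that comes to -7.2 kcal/mol. The step also has a reaction energy in electronic energy between the separate, relaxed molecules of the two sides at ωB97M-V/def2-TZVP//B3LYP-D3(BJ)/def2-SVP in the gas phase that comes to 5.5 kcal/mol. For the balance of the step, the blind forecast of 4.0 kcal/mol for the reaction energy in electronic energy between the separate, relaxed molecules of the two sides at ωB97M-V/def2-TZVP//B3LYP-D3(BJ)/def2-SVP in the gas phase came out 1.5 kcal/mol too low, which counts as a hit.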